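At the reactant end two molecules lie side by side, with every bond still as drawn. One is `C/[CH:4]=[N+:2](/C)[O-:3]`: the carbon C4 carries a methyl group and a hydrogen and is double-bonded to N2, which bears a methyl group and the formal positive charge, and N2 is bonded to O3, which bears the formal negative charge. The other is `C1[CH:5]=[CH:9]1`, a ring of three carbons in which C5 and C9 share the double bond and a methylene carbon bridges them.

What has to happen to reach `C[C@@H:4]1[N:2](C)[O:3][C@H:9]2C[C@@H:5]12`? Two bonds form: C4-C5 is a new bond, and O3-C9 is a new bond as well. C4-N2 drops to a single bond. C5-C9 drops to a single bond. In the product the three-carbon ring is still there, now sharing the C5 and C9 edge with a new ring made of C4, N2, O3, C9 and C5, and the formal charges on N2 and O3 are gone.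

At the saddle point the reacting atoms form a ring of five atoms, and the arrangement is endo. That leaves the questions for the path. How high is the climb? Where on the path does its top lie? How far have the two new bonds come there? Do the changes run in one sweep or in separate stages?

Two conventions come ahead of any figure. For energies, barriers are counted from the complex of the two partners; unless something else is named they are given in electronic energy, in the gas phase, at B3LYP-D3(BJ)/def2-SVP. For the bonds, bond orders are Wiberg bond orders in the IAO basis and charges are IAO charges.

Where is the top? According to the computed path, the transition state comes at 39% of the stretch of the path in which the bonds change. The things to look at in the molecule there are the two gaps that are closing, from C4 to C5 and from O3 to C9: at 39% of the stretch of the path in which the bonds change the electronic energy at B3LYP-D3(BJ)/def2-SVP in the gas phase is 11.3 kcal/mol above the complex of the two partners, with C4-C5 at 2.26 Å (bond order 0.30), O3-C9 at 2.20 Å (0.28).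

How high is the climb, then? The path's own level yields a barrier in electronic energy above the complex of the two partners at B3LYP-D3(BJ)/def2-SVP in the gas phase that comes to 11.3 kcal/mol. On the same geometries a second level leads to a barrier in electronic energy above the complex of the two partners at ωB97M-V/def2-TZVP//B3LYP-D3(BJ)/def2-SVP in the gas phase that comes to 14.6 kcal/mol.

How does this saddle point rank by bond progress? The answer of the calculation is that judged by how far the bond changes have come, the transition state is early.

Which of the two new bonds has come further at the top? Here at the transition state, C4-C5 and O3-C9 are about equally far along.

Is there a pause anywhere between the ends? In the calculation, along the path the bonds change in one stage.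

What remains is the product end of the stretch, where the same two distances and the energy are again the things to read: at 98% of the stretch of the path in which the bonds change the electronic energy at B3LYP-D3(BJ)/def2-SVP in the gas phase is 33.9 kcal/mol below the complex of the two partners, with C4-C5 at 1.58 Å (bond order 0.95), O3-C9 at 1.54 Å (0.90).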